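I start with the drawing: `CO[C:9]1=[CH:5][C@H:3](C)[N:8]=[N:4][CH2:6]1>>CO[C:9](/[CH:5]=[CH:3]/C)=[CH2:6].[N:8]#[N:4]`. Two bonds have to break: C3-N8 and C6-N4. Nothing new forms between atoms that were apart. The rest is a change of bond order. C3-C5 rises to a double bond. C9-C6 rises to a double bond. C5-C9 drops to a single bond. N4-N8 goes from a double bond to a triple bond, and that pair of atoms leaves as `N#N`. The ring as drawn has six atoms, and it opens. What remains is the diene `[CH2:6]=[C:9](/[CH:5]=[CH:3]/C)OC`, with the methoxy group still on C9 and the methyl group still on C3. The step drawn here, read from left to right, is a retro-Diels-Alder loss of dinitrogen from a 3,6-dihydropyridazine to a diene.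

I fix the structures now. The saddle point and the minima on both sides come from an optimisation at B3LYP-D3(BJ)/def2-SVP. Every other level here is a single point on those geometries. So I have questions. How high is the saddle point? How far does that number differ from level to level? What lies between the two sides of the step?

I need an energy now. Unless something else is named, an energy here is an electronic energy at B3LYP-D3(BJ)/def2-SVP in the gas phase, and a barrier is counted from the reactant at its lowest located minimum.

I begin with the level of the optimisation itself. The calculation gives a barrier in electronic energy above the reactant at its lowest located minimum at B3LYP-D3(BJ)/def2-SVP in the gas phase that comes to 12.6 kcal/mol. I write that down and move on.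

Next in line is a level that differs in the basis set alone. Here I get a barrier in electronic energy above the reactant at its lowest located minimum at B3LYP-D3(BJ)/def2-TZVP//B3LYP-D3(BJ)/def2-SVP in the gas phase that comes to 11.0 kcal/mol.

Now a change of functional, with that basis set kept. Its single point brings a barrier in electronic energy above the reactant at its lowest located minimum at M06-2X/def2-TZVP//B3LYP-D3(BJ)/def2-SVP in the gas phase that comes to 15.1 kcal/mol.

One level remains. That single point yields a barrier in electronic energy above the reactant at its lowest located minimum at ωB97X-D/def2-TZVP//B3LYP-D3(BJ)/def2-SVP in the gas phase that comes to 16.3 kcal/mol.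

Now the two sides of the step, in the same order of levels. I begin with a reaction energy in electronic energy between the separate, relaxed molecules of the two sides at B3LYP-D3(BJ)/def2-SVP in the gas phase that comes to -33.1 kcal/mol. Beside it I note a reaction energy in electronic energy between the separate, relaxed molecules of the two sides at B3LYP-D3(BJ)/def2-TZVP//B3LYP-D3(BJ)/def2-SVP in the gas phase that comes to -38.9 kcal/mol. The third entry is a reaction energy in electronic energy between the separate, relaxed molecules of the two sides at M06-2X/def2-TZVP//B3LYP-D3(BJ)/def2-SVP in the gas phase that comes to -38.7 kcal/mol. The list closes with a reaction energy in electronic energy between the separate, relaxed molecules of the two sides at ωB97X-D/def2-TZVP//B3LYP-D3(BJ)/def2-SVP in the gas phase that comes to -36.2 kcal/mol.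

Last, I measure each barrier against the level of the optimisation, keeping the same order. I take the basis set change alone. Set against B3LYP-D3(BJ)/def2-SVP, B3LYP-D3(BJ)/def2-TZVP//B3LYP-D3(BJ)/def2-SVP lowers the barrier, counted from the reactant at its lowest located minimum, by 1.6 kcal/mol, both in electronic energy in the gas phase. I go on to the next functional. Set against B3LYP-D3(BJ)/def2-SVP, M06-2X/def2-TZVP//B3LYP-D3(BJ)/def2-SVP raises the barrier, counted from the reactant at its lowest located minimum, by 2.4 kcal/mol, both in electronic energy in the gas phase. One comparison is left. Set against B3LYP-D3(BJ)/def2-SVP, ωB97X-D/def2-TZVP//B3LYP-D3(BJ)/def2-SVP raises the barrier, counted from the reactant at its lowest located minimum, by 3.7 kcal/mol, both in electronic energy in the gas phase.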